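`[NH:6]=[NH:2].CC(=O)OCC[C:3]#[CH:4]`

Bonds to make: H6-C4 and H2-C3. Bonds to break: H6-N6 and N2-H2. So H6 goes from N6 to C4, and H2 goes from N2 to C3. In the same step N6-N2 rises to a triple bond and C4-C3 drops to a double bond.

Now the partners, for when I come back to this. The hydrogens come from diimide, `[NH:6]=[NH:2]`. That molecule is tiny: N6 and N2 joined by a double bond, with one hydrogen on each nitrogen and nothing else.

The other molecule is `CC(=O)OCC[C:3]#[CH:4]`, an acetate ester of a four-carbon alcohol whose far end is a terminal alkyne. C4 is the terminal alkyne carbon. It carries one hydrogen of its own, and that hydrogen stays put. C3 is the internal alkyne carbon, and it carries the chain. Walking out from C3, there are two methylene groups in a row, then the ester oxygen, then the carbonyl carbon with its methyl group. The ester group therefore sits two methylene groups away from C3, and none of its atoms appears in the list of changing bonds.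

Two molecules go in and two come out. The organic product is `[CH2:4]=[CH:3]CCOC(C)=O`, a terminal alkene. C4 is now a methylene end, holding the former H6 beside its original hydrogen. C3 holds the former H2 and the same chain as before. The two methylene groups and the ester group stand where they stood, still attached through C3. The other product is `[N:6]#[N:2]`, dinitrogen, made of N6 and N2 with no hydrogen left on either.

This reaction's class has a card, which rests on 43 reactions of our own computing; each is, as drawn, a diimide reduction of an alkyne, and has a path that joins its two ends; all of them pair diimide in its cis form with ethyne or another terminal alkyne. Energies are electronic energies at ωB97M-V/def2-TZVP//B3LYP-D3(BJ)/def2-SVP in the gas phase; a barrier counts from the separated molecules. On the card the middle eight tenths of the barriers run from 2.1 kcal/mol to 3.9 kcal/mol, around a median of 3.4 kcal/mol. The card's test on itself: each member is left out in turn and given the median of the others; the mean absolute error is 0.6 kcal/mol, and 95% of the estimates lie within two kcal/mol. This reaction's own estimate, made without it, is 3.4 kcal/mol. Computed for this reaction itself, the barrier is 3.4 kcal/mol. Among the card's barriers this one lies inside the span that holds eight of ten. The estimate came out exactly right, to the tenth; the card's mean error is 0.6 kcal/mol. At the saddle point, for H6-C4 the card's middle eight tenths run from 1.67 Å to 1.75 Å, the card's estimate is 1.72 Å, the calculated length 1.73 Å; for H2-C3 the card's middle eight tenths run from 1.72 Å to 1.78 Å, the card's estimate is 1.75 Å, the calculated length 1.75 Å; for H6-N6 the card's middle eight tenths run from 1.11 Å to 1.13 Å, the card's estimate is 1.11 Å, the calculated length 1.11 Å; for N2-H2 the card's middle eight tenths run from 1.10 Å to 1.11 Å, the card's estimate is 1.11 Å, the calculated length 1.11 Å. As judged by how far its bonds have changed, the saddle point is early.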